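Let us put the fork on the board. Both paths start from the same pair: the enone `FC(F)(F)[C:8]([CH:5]=[CH2:9])=[O:3]`, which carries the trifluoromethyl group on C8, and the cyclic enol ether `C1CO[CH:2]=[CH:6]C1`, in which C2 is the alkene carbon bonded to the ring oxygen and C6 is its neighbour. The four-atom chain C9, C5, C8, O3 of the enone meets the two alkene carbons, and the reacting atoms form a ring of six atoms at each transition state.

There are two ways to line the partners up. On path 2 and path 1, C9-C6 forms and O3-C2 forms, and C2 ends up bonded to two oxygen atoms, as in `FC(F)(F)[C:8]1=[CH:5][CH2:9][C@H:6]2CCCO[C@H:2]2[O:3]1`. On path 3 and path 4, C9-C2 forms and O3-C6 forms, which places the two oxygen atoms on neighbouring carbons, as in `FC(F)(F)[C:8]1=[CH:5][CH2:9][C@@H:2]2OCCC[C@@H:6]2[O:3]1` and `FC(F)(F)[C:8]1=[CH:5][CH2:9][C@H:2]2OCCC[C@H:6]2[O:3]1`. These two drawings are mirror images, and each of the two paths gives both enantiomers. Within each orientation there are two approaches: path 2 is exo and path 1 is endo, path 3 is endo and path 4 is exo. In all four, C5-C8 rises to a double bond while C9-C5, C8-O3 and C2-C6 drop to single bonds.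

What do we want to know? Which of the two new bonds has come further at each saddle point? How high is each barrier? And does the reaction energy go along with it?

We take the geometries in turn. For path 2 the optimised structure has lengths of 2.02 Å for C9-C6 and 2.34 Å for O3-C2 at the transition state of path 2. A word on the measure of progress: bond orders are Wiberg bond orders in the IAO basis, at B3LYP-D3(BJ)/def2-SVP. On that measure, C9-C6 stands at 49% of its change in bond order at the transition state of path 2, and O3-C2 stands at 20% of its change in bond order. Turning to path 1, we find lengths of 1.99 Å for C9-C6 and 2.44 Å for O3-C2 at the transition state of path 1; here C9-C6 stands at 51% of its change in bond order, and O3-C2 stands at 17% of its change in bond order.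

Now the other orientation. The saddle point of path 3 shows lengths of 1.98 Å for C9-C2 and 2.23 Å for O3-C6 at the transition state of path 3, where C9-C2 stands at 50% of its change in bond order and O3-C6 stands at 30% of its change in bond order. Path 4 comes with lengths of 2.02 Å for C9-C2 and 2.14 Å for O3-C6 at the transition state of path 4, and there C9-C2 stands at 49% of its change in bond order while O3-C6 stands at 33% of its change in bond order.

As for the sequence of the two new bonds, at the transition state of path 2, C9-C6 is further along than O3-C2, and at the transition state of path 1, O3-C2 is less advanced than C9-C6. Likewise at the transition state of path 3, C9-C2 is further along than O3-C6, and C9-C2 is further along than O3-C6 at the transition state of path 4. Where along the way does each saddle point sit? In the calculation the transition state of path 2 is early, the transition state of path 1 is early, and the transition state of path 3 is early. For the remaining one, the transition state of path 4 is central.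

Now we need energies, and a convention for them: what follows is electronic energy at ωB97M-V/def2-TZVP on geometries from B3LYP-D3(BJ)/def2-SVP in the gas phase wherever nothing else is named, with each barrier counted from the separated molecules. The four computed barriers come out as follows, in rising order of the barrier in electronic energy above the separated molecules at ωB97M-V/def2-TZVP//B3LYP-D3(BJ)/def2-SVP in the gas phase: path 1, 17.1 kcal/mol, and path 2, 17.4 kcal/mol, about the same; path 3, 23.6 kcal/mol, and path 4, 23.6 kcal/mol, about the same. For the two approaches of one orientation, the barrier in electronic energy above the separated molecules at ωB97M-V/def2-TZVP//B3LYP-D3(BJ)/def2-SVP in the gas phase of path 2 and that of path 1 lie 0.3 kcal/mol apart, which counts as about the same. Between the orientations, the barrier in electronic energy above the separated molecules at ωB97M-V/def2-TZVP//B3LYP-D3(BJ)/def2-SVP in the gas phase of path 3 lies 6.5 kcal/mol above that of path 1. As a verdict, path 1 and path 2 lie too close to name a winner.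

The products are next on the board, in rising order of the reaction energy in electronic energy between the separate, relaxed molecules of the two sides at ωB97M-V/def2-TZVP//B3LYP-D3(BJ)/def2-SVP in the gas phase: path 1, -37.6 kcal/mol, and path 2, -37.6 kcal/mol, about the same; path 4, -34.7 kcal/mol; path 3, -29.5 kcal/mol. The gap between path 4 and path 3, which give the same racemic product, can only come from the conformers computed. Does the reaction energy go along with the barrier here? Among the four paths, in every pair that differs in both, the lower barrier in electronic energy above the separated molecules at ωB97M-V/def2-TZVP//B3LYP-D3(BJ)/def2-SVP in the gas phase goes with the lower reaction energy between the separate, relaxed molecules of the two sides.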